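Start with the bonds that form and break in this step: `FC(F)(F)[C:6](c1ccc2c(c1)CNCC2)=[O:1].[MnH:3]<-1<-2(<-[P:5](C)(C)CC[NH:7]1CC[P:4]2(C)C)(<-[C-]#[O+])<-[C-]#[O+]>>[Mn+:3]<-1<-2(<-[NH:7](CC[P:4]2(C)C)CC[P:5]1(C)C)(<-[C-]#[O+])<-[C-]#[O+].FC(F)(F)[C@H:6](c1ccc2c(c1)CNCC2)[O-:1]`

In the drawing C6-H3 forms, and Mn3-H3 breaks. As drawn, the step is a hydride transfer from manganese to a carbonyl carbon, which gives an ion pair. C6 carries O1, a trifluoromethyl group and an aryl ring fused to a saturated amine ring. What sits on the metal? At the start Mn3 holds two carbon monoxide ligands and an amine pincer with two dimethylphosphino arms, and Mn3 also holds H3. The source of both geometries and energies is OrbMol v2, a neural network potential. At the start the two drawn molecules make up one complex.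

The forecaster had the drawing, the kind of step, the method and a note on the starting form, and no number. The forecaster judged H3 strongly hydridic, on an electron-rich centre held by two donating phosphino arms and a neutral amine. It reasoned that the trifluoromethyl group made C6 unusually electrophilic, while the aryl ring with its remote saturated amine ring mattered little. It expected H7 on N7 to reach O1, and that contact to grow as charge built on oxygen, with hydride and proton organised in one pocket. It reasoned that separating charge in the gas phase normally costs a lot, but that the fluorines, the strong hydrogen bond from H7 and a tight ion pair offset much of that cost. It weighed the open site left on the metal cation as a real penalty, partly repaid by the new carbon-hydrogen bond, and expected a step slightly uphill, provided O1 did not collapse onto Mn3. It expected a modest barrier and judged the saddle somewhat early to central, with the hydride still far from C6 and only a little way off the metal.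

Now turn to the calculation. The complex was computed as a singlet at all three points. OrbMol v2 imitates ωB97M-V/def2-TZVPD; a small network taught at this level on similar steps corrected its electronic energies. Which energies are you reading? Barriers are counted from the starting form, in gas-phase electronic energy. This step has a barrier of 1.0 kcal/mol. The start is one located arrangement of the partners, in one conformer, which need not be the lowest. The forecast of 10.0 kcal/mol for the barrier came out 9.0 kcal/mol too high. The step ends 9.8 kcal/mol below its start. The forecast of 2.0 kcal/mol for the end minus the start was 11.8 kcal/mol too high. In one direction, forward or back, the barrier lies near the error of the method. The electronic energies hold no zero-point energy, and a hydrogen moves in this step.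

How far has the hydride travelled? C6-H3 is 1.78 Å at the top of the barrier; on C6-H3 at the saddle point the forecaster offered 1.65 Å, which is 0.13 Å too short. Mn3-H3 is 1.71 Å at the top of the barrier; on Mn3-H3 at the saddle point the forecaster offered 1.76 Å, which is 0.05 Å too long. The angle Mn3-H3-C6 is 150° at the top of the barrier. What about the partners around it? At the top of the barrier O1···H7 is 1.94 Å, and N7-H7 comes to 1.02 Å at the top of the barrier. O1-C6 stands at 1.23 Å at the top of the barrier. Mn3-N7 reads 2.14 Å at the top of the barrier, and Mn3-P4 is 2.27 Å at the top of the barrier. Mn3-P5 stands at 2.25 Å at the top of the barrier.

Where do H3 and H7 finish? Though it is not drawn, at the end H3 is still held by Mn3 as well. H7 stays on N7, and at the end it holds O1 in an ion pair, and its own move was not followed. No bond lengths are given for the start and the end, as too few were checked.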